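What could the forecaster see? The drawn structures, the bonds that change, the level, the medium and the questions asked. What it could not see was any number from the calculation. So let us stand where it stood and put on the board what it had: `N#C[C@H:4]1[C:6](=O)[CH:1]=[C:2]1OC(F)(F)F>>N#C/[CH:4]=[C:2](\OC(F)(F)F)[CH:1]=[C:6]=O`.

The left-hand molecule holds a four-membered ring. Going round that ring we meet C4, C6, C1 and C2. C6 carries the carbonyl oxygen, C4 carries the cyano group and one hydrogen, and C2 carries the trifluoromethoxy group, with the ring double bond running between C1 and C2. On the right-hand side the ring is gone. C6-C4 breaks, C6-C1 rises to a double bond, C2-C4 rises to a double bond, and C1-C2 drops to a single bond. C6 now sits in a ketene unit at the end of an open chain.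

The step drawn here, read from left to right, is an electrocyclic ring opening of a cyclobutenone to a vinylketene.

The forecaster reasoned that the cyano group on C4 should conjugate with the partially delocalized transition state. It reasoned that this should bring the barrier down a little from its starting estimate for this type of opening. The forecaster thought C6-C4 should be clearly stretched at the saddle point but still short of separation. The forecaster pictured a geometry lying between the closed ring and the open ketene, and it concluded that the transition state should be central.

Now we take up the calculation, and we begin with the height of the climb. For that we fix our terms: barriers are counted from the minimum at the reactant end of the path; unless something else is named they are given in electronic energy, in the gas phase, at ωB97M-V/def2-TZVP//B3LYP-D3(BJ)/def2-SVP. The calculation gives a barrier of 19.4 kcal/mol in electronic energy above the minimum at the reactant end of the path at ωB97M-V/def2-TZVP//B3LYP-D3(BJ)/def2-SVP in the gas phase. The blind forecast of 26.0 kcal/mol for the barrier in electronic energy above the minimum at the reactant end of the path at ωB97M-V/def2-TZVP//B3LYP-D3(BJ)/def2-SVP in the gas phase lies 6.6 kcal/mol over the calculated value. For the whole step, from ring to open chain, we write down a -2.6 kcal/mol reaction energy in electronic energy between the minima at the two ends of the path at ωB97M-V/def2-TZVP//B3LYP-D3(BJ)/def2-SVP in the gas phase.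

Now to the bond that breaks. The optimised structures have C6-C4 at 1.61 Å at the reactant end of the path and C6-C4 at 2.13 Å at the transition state. The forecast of 2.10 Å for C6-C4 is 0.03 Å shorter than the calculated value and counts as a hit.

We go on from distances to the electrons. By bond order is meant the Wiberg bond order in the IAO basis, by charge the IAO charge, at B3LYP-D3(BJ)/def2-SVP. At the carbonyl end of the breaking bond we find C6 with a charge of 0.39 e at the reactant end of the path and C6 with a charge of 0.43 e at the transition state. The carbon bearing the cyano group has C4 with a charge of -0.21 e at the reactant end of the path and C4 with a charge of -0.31 e at the transition state.

How far have the bonds come at the saddle point? The bond on its way out stands with a C6-C4 bond order of 0.38, and the new double bond to the carbonyl carbon shows a C6-C1 bond order of 1.29. On the other side of the ring we write a C2-C4 bond order of 1.19 next to a C1-C2 bond order of 1.41. C6-C4 stands at 57% of its change in bond order. And over the whole path? Along the path the bonds change in one stage.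

That leaves the look of the transition state. The blind forecast that the transition state would be central holds: this is a central transition state.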